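Which bonds change in this step? `[Au+:4]<-1(<-[CH:5]#[C:1]1CN[C:2](=[O:3])C[C@@H]1C=CC(=O)[C@H]1CCCCC)<-[C]1N(C=CN1c1c(cccc1C(C)C)C(C)C)c1c(cccc1C(C)C)C(C)C>>[Au:4](/[CH:5]=[C:1]1\C[NH+]=[C:2]([O:3]1)C[C@H]1[C@H](CCCCC)C(C=C1)=O)<-[C]1N(C=CN1c1c(C(C)C)cccc1C(C)C)c1c(cccc1C(C)C)C(C)C`. By the drawing, C1-O3 forms, and Au4-C1 breaks. The step is the attack of an amide oxygen on an alkyne bound to gold. What sits on the metal? The ligands on Au4 at the start include a bis(diisopropylphenyl) imidazolylidene carbene. The alkyne C5-C1 is the other ligand, held side-on. The complex bears a single positive charge overall, and the counterion was left out. Structures and energies were produced by a neural network potential named OrbMol v2. From C1 a methylene and a nitrogen lead to the amide carbon C2, which carries O3.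

The forecaster saw the drawing, the kind of step, the method and a note on the starting form, and no number. The forecaster followed the tether from C1 through the methylene and the nitrogen to C2 and took the closure for a five-membered exo ring, leaving a vinyl gold at C5. It reasoned that the secondary amide already held its methylene on the same side as O3, and that the main cost lay in bending the tether and slipping gold toward C5. The cationic gold, only moderately softened by the donating carbene, seemed a good activator of the alkyne, and the aryl wings sat away from the forming bond. Gold already leaned toward C5, which left C1 the electrophilic site for a good nucleophile, and the forecaster judged the barrier modest, with the remote cyclopentenone a spectator that might add a little by folding in the start. It saw the end gain a strong gold-carbon sigma bond and a new carbon-oxygen bond, with the charge spread over O3, C2 and the nitrogen, while ring strain and the lost alkyne complex took back part of that gain. It placed the saddle point fairly early, with gold slipping toward C5.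

How far has the new bond come? At the transition state C1-O3 is 2.09 Å, in the second minimum 1.48 Å. For C1-O3 in the transition structure the guess was 2.05 Å, 0.04 Å too short. How does gold let go of C1? Au4-C1 runs from 2.25 Å in the first minimum to 2.59 Å at the saddle point and to 2.88 Å in the second minimum. The guess for Au4-C1 at the transition state, 2.75 Å, was 0.16 Å too long. Au4-C5 goes from 2.22 Å through 2.11 Å at the transition state to 2.05 Å. The angle Au4-C5-C1 moves from 76° through 98° at the saddle to 117°. At the transition state C5-C1 reads 1.25 Å; it is 1.22 Å in the first minimum and 1.31 Å in the second minimum. O3-C2 is 1.22 Å in the first minimum, 1.23 Å in the transition structure and 1.29 Å in the second minimum. OrbMol v2 aims to copy ωB97M-V/def2-TZVPD; a small network taught at that level on like steps corrected the electronic energies. Now turn to the energies: what does the climb cost? Counting starts at the first minimum, in gas-phase electronic energy. This step has an activation barrier of 4.8 kcal/mol. The path began from a single initial conformer. The forecast of 9.0 kcal/mol for the barrier proved 4.2 kcal/mol too high. The end lies 9.0 kcal/mol below the start. The forecast of -10.0 kcal/mol for end minus start was 1.0 kcal/mol too low. The remaining steps of the cycle were left out.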